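Trust nothing but the drawing: `O[C@@H]1C[O:3][CH2:7]C1>>[H][H].O[C@@H]1C[O+:3]=[C-:7]C1`. Call it the first reaction, and go through its named atoms one at a time. O3 is the ring oxygen, an ether oxygen with a carbon on each side. C7 is one of those two carbons, a methylene carbon of the ring. H7a and H7b are the two hydrogens on C7, and those four are all the named atoms there are. Check the ring by walking it: from the carbon that bears the hydroxyl group to a methylene carbon, to O3, to C7, to a second methylene carbon, and back. That makes five ring atoms, four of them carbon and one oxygen. The hydroxyl group stands outside the labels; its carbon carries a stereo mark in the drawing, and the same mark stands on the same carbon on the right of the arrow, with the hydroxyl group still on it.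

What must change? Both hydrogens leave C7. C7-H7a breaks and C7-H7b breaks. H7a-H7b forms, and the two hydrogens depart as one small molecule, dihydrogen. One bond forms and two break. In the drawn product C7-O3 rises to a double bond. O3 now carries a formal positive charge and C7 a formal negative one, which leaves the ring neutral overall. C7 ends with two neighbours, O3 and a methylene carbon, and with no hydrogen at all. The ring itself survives: every ring atom of the start is still a ring atom at the end. In the calculation, three of the four named atoms form a ring at the saddle point, and a bond that changes lies outside that ring.

A second drawing now, under the same scrutiny: `[H]/N=[CH:11]/[O:5]O.N=[CH2:10]>>[H]/N=[CH:10]\[CH:11]=N\[H].O[OH:5]`. This is the second reaction. C11 is the carbon of an imine: double-bonded to a nitrogen that bears one hydrogen, carrying one hydrogen of its own, and single-bonded to O5. O5 is the inner oxygen of a peroxide chain; it links C11 to a further oxygen, which ends in a hydrogen. C10 belongs to the partner, a bare imine of one carbon and one nitrogen with a double bond between them, two hydrogens on the carbon and one on the nitrogen. H10 is one of the two hydrogens on C10.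

Four bonds change. C11-O5 breaks, and the peroxide chain leaves C11. C10-H10 breaks. C11-C10 forms, a new carbon-carbon bond, and O5-H10 forms. Two bonds form and two break. The oxygen-oxygen bond stays, and both carbon-nitrogen double bonds stay. What stands at the end is a chain of two imine units joined carbon to carbon, with a nitrogen at each end and a hydrogen on each nitrogen, beside a small molecule of two oxygens with a hydrogen on each, hydrogen peroxide. In the calculation, the reacting atoms form a ring of four atoms at the saddle point: C11, C10, H10 and O5.

Now the two drawings beside each other. In each, a carbon gives up a hydrogen. In one the hydrogen ends on a hydrogen, in the other on an oxygen. One reaction keeps a ring throughout and makes no new bond between heavy atoms; the other has no ring in any drawn molecule and makes a carbon-carbon bond. One starts from one molecule and ends as two; the other starts from two and ends as two. No molecule appears in both reactions. They differ in much else: nitrogen stands only in the second, formal charges only in the first.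

Counting what enters on the left of each arrow and what is touched there: two molecules go into the second reaction, one into the first reaction; in both a hydrogen is among the atoms whose bonds form or break.

All barriers here stand at ωB97M-V/def2-TZVP on geometries from B3LYP-D3(BJ)/def2-SVP in the gas phase; the first reaction's barriers are counted from the minimum at the reactant end of the path, the second's from the separated molecules.

Temperature 298.15 K; zero-point and thermal terms from a frequency calculation at B3LYP-D3(BJ)/def2-SVP.

The barrier of the first reaction, kind by kind, in kcal/mol: 90.2 (electronic energy), 83.4 (with zero-point energy), 83.6 (enthalpy), 83.3 (free energy, harmonic, 1 atm), 83.3 (free energy, low modes after Grimme, 1 M).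

From electronic energy to free energy, the second reaction's barrier in kcal/mol reads 82.4 (electronic energy), 79.5 (zero-point energy added), 78.9 (enthalpy), 90.4 (free energy, harmonic, 1 atm), 88.7 (free energy, low modes after Grimme, 1 M).

Count the species on the left of each arrow once more: one, then two.

From 1 atm to 1 M: the second reaction's free-energy barrier, in which two molecules become one saddle point, falls by 1.9 kcal/mol at 298.15 K (RT ln 24.46); the first reaction's, in which one species goes in, stays as it is.

Apart from the standard state, the last step moves the first reaction's barrier by 0.0 and the second's by +0.2 kcal/mol: the low modes' treatment after Grimme.

Put the ring that sheds two hydrogens beside the two imines that join through carbon: in electronic energy the first reaction's barrier is the higher by 7.8 kcal/mol; in free energy (low modes after Grimme, 1 M) the second reaction's is, by 5.4 kcal/mol: the order has turned round.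

The ring that keeps its five atoms stands on one side, the pair that gains a carbon-carbon bond on the other, and a sceptic wants the account itemised.

Counted as the first reaction's barrier less the second's, the gap goes from +7.8 kcal/mol in electronic energy to -5.4 kcal/mol in free energy (low modes after Grimme, 1 M); of this change by -13.2 kcal/mol, zero-point energy gives -3.9, the step to enthalpy +0.8, the step to free energy -11.8 and the last step +1.7 kcal/mol.

The largest of the four parts is that of the step to free energy; what the step to free energy gives, the last step takes back in part.

Back to the ring that sheds two hydrogens and the two imines that join through carbon: going from enthalpy to free energy (harmonic, 1 atm) moves the second reaction's barrier by +11.5 and the first reaction's by -0.3 kcal/mol: the second reaction's step is the higher by 11.8 kcal/mol.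

Now the ring with its hydroxyl group: one molecule that is still one structure at its saddle point.

Of the first reaction's step of -0.3 kcal/mol from enthalpy to free energy (harmonic, 1 atm), translation gives 0.0, rotation 0.0, the vibrations -0.3 kcal/mol.

Two molecules, the imine with the peroxide chain and the bare imine, are one structure at the saddle point of the second reaction.

Of the second reaction's step of +11.5 kcal/mol from enthalpy to free energy (harmonic, 1 atm), translation gives +10.4, rotation +4.4, the vibrations -3.3 kcal/mol.

Place the lone ring beside the joined imines: translation and rotation, the motion of whole molecules, move the second reaction's barrier by +14.8 and the first reaction's by 0.0 kcal/mol: in the second reaction the vibrations give back a part of what the lost motion costs.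

Two imines on one side, one ring on the other: as in 100 of 100 pairs of this kind, the reaction from two molecules has the higher step from enthalpy to free energy.

Two molecules that move and turn freely become one structure at the saddle point; motions of whole molecules become vibrations, entropy is lost, and at 298.15 K that loss raises the free-energy barrier.

One item remains open on the two drawings, each with a hydrogen leaving a carbon: with zero-point energy the first reaction's barrier changes by -6.8 and the second reaction's by -2.9 kcal/mol: the lower step, by 3.9 kcal/mol, is the first reaction's.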